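Notes to self on a forecast-versus-calculation check. What the forecaster could see: the drawn structures, the bonds that change, the level and the medium. What it could not see: any computed number.

The structures come before anything else. The whole reaction is `Cl[C:4]1=[CH:2][CH:6]=[CH:8]C1.COC(=O)[CH:1]=[CH2:9]>>COC(=O)[C@H:1]1[C@@:4]2(Cl)C[C@H:8]([CH:6]=[CH:2]2)[CH2:9]1`. To fix the names, partner A is `Cl[C:4]1=[CH:2][CH:6]=[CH:8]C1`, which bears C2, C4, C6 and C8, and partner B is `[CH2:9]=[CH:1]C(=O)OC`, which bears C1 and C9. Partner A is a five-membered ring, with the chlorine on C4. In partner B the ester group sits on C1, and C9 is the methylene end. Two bonds form, C4-C1 and C8-C9. At the saddle point the reacting atoms make a ring of six atoms, in the exo arrangement, with the ester carbonyl group s-cis to the C1-C9 double bond.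

Now the forecaster's reasoning, cut down to what led to its guesses. The forecaster reasoned that the ring of partner A already keeps the four reacting carbons in the reactive form, so that no conformational price would be paid on that side. The forecaster thought that the two new bonds would not form evenly. The forecaster argued that C4-C1 joins the two substituted carbons, and that the ester-bearing carbon should have the smaller coefficient in the alkene. The forecaster pictured C8-C9 as the contact of the unsubstituted ring terminus with the bare methylene end, so it expected this to be the shorter forming bond at the transition state. On the barrier, the forecaster judged that the chlorine would leave partner A only slightly less nucleophilic than the parent, and that the ester group would activate the alkene. The forecaster assumed that the exo arrangement would run somewhat above the endo one. The forecaster reasoned that the entropy cost of bringing two molecules together should be large, and it expected the free energy barrier to reflect that cost. The forecaster thought both forming bonds would still stand beyond their final lengths with the ring only partly built, so it expected a central transition state.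

Now the calculation, geometry to start with. The optimised saddle point has C4-C1 at 2.43 Å at the transition state. For this bond, the forecast of 2.55 Å for C4-C1 came out 0.12 Å too long, which counts as a hit. The other forming bond comes out as C8-C9 at 2.07 Å. The forecast of 2.15 Å for C8-C9 came out 0.08 Å too long, which counts as a hit. For reference when I reread this, the two bonds end up as C4-C1 at 1.58 Å at the product end of the path and C8-C9 at 1.57 Å. The saddle point carries a single imaginary frequency of 462i cm-1, and of the stretching of the two forming bonds in the imaginary mode, C8-C9 makes up 70%.

Next question: how high is the climb? Convention for the energies: barriers are counted from the separated molecules; unless something else is named they are given in free energy (low modes after Grimme, 1 M), in the gas phase, at ωB97M-V/def2-TZVP//B3LYP-D3(BJ)/def2-SVP. The computed result is a barrier in free energy (low modes after Grimme, 1 M) above the separated molecules at ωB97M-V/def2-TZVP//B3LYP-D3(BJ)/def2-SVP in the gas phase that comes to 27.0 kcal/mol. Verdict at that number: the blind forecast of 23.0 kcal/mol for the barrier in free energy (low modes after Grimme, 1 M) above the separated molecules at ωB97M-V/def2-TZVP//B3LYP-D3(BJ)/def2-SVP in the gas phase came out 4.0 kcal/mol too low. The other end of the step is given by a -14.4 kcal/mol reaction energy in free energy (low modes after Grimme, 1 M) between the separate, relaxed molecules of the two sides at ωB97M-V/def2-TZVP//B3LYP-D3(BJ)/def2-SVP in the gas phase.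

Last question: how far along do the bonds stand at the saddle point? A note on definitions: charges are IAO charges and bond orders are Wiberg bond orders in the IAO basis, at B3LYP-D3(BJ)/def2-SVP. Bond by bond, C4-C1 stands at 28% of its change in bond order at the transition state, and C8-C9 stands at 47% of its change in bond order. On average the two forming bonds stand at 37% of their change in bond order. As for where the saddle point lies on the path, the blind forecast that the transition state would be central does not hold: this is an early transition state.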